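The question is which bonds change between the open-chain diazo compound and the ring on the other side of this step, and how the step stands in its class. In `COC(=O)[C:7](=[CH2:3])[C:8](C(=O)OC)=[N+:9]=[N-:4]>>COC(=O)[C:7]1=[C:8](C(=O)OC)[N:9]=[N:4][CH2:3]1`, one methyl ester group sits on C7, next to the methylene end C3, and a second sits on C8, which carries the diazo unit of N9 and N4. The step drawn here, read from left to right, is a 1,5-electrocyclisation of a vinyldiazo compound to a 3H-pyrazole. The molecule on the left is an open chain running C3, C7, C8, N9, N4, with the two ester groups as its branches. C3 bears two hydrogens and is doubly bonded to C7, while C7 and C8 are joined by a single bond. N9 carries a formal positive charge and the terminal N4 a formal negative charge. The molecule on the right carries no formal charges and is a ring of five atoms, three carbons and two nitrogens. The one new bond is C3-N4, which closes the ring between the methylene end and the terminal nitrogen. No link between two atoms is gone. C3-C7 drops to a single bond. C7-C8 rises to a double bond, between the two carbons that bear the ester groups, and C8-N9 drops to a single bond. A reaction energy is the difference between the reactant and the product, each at its lowest located minimum; all energies are electronic energies in the gas phase; the geometries come from B3LYP-D3(BJ)/def2-SVP and stay the same at both levels. At B3LYP/def2-SVP this step's reaction energy is 2.6 kcal/mol; at B3LYP-D3(BJ)/def2-SVP it is 2.9 kcal/mol: the reaction energy shifts by +0.3 kcal/mol. For this class (97 counted steps), the shift has a median of +0.4 kcal/mol, eight of ten from 0.0 kcal/mol to +0.7 kcal/mol; this step, one of those counted, lies inside that span. Given a further step of the class, the estimate of the reaction energy at B3LYP-D3(BJ)/def2-SVP is the value at B3LYP/def2-SVP plus 0.4 kcal/mol, allowing 0.4 kcal/mol, as far as that span reaches from the median; that margin is on the change of level alone. Applied to this step, the rule turns 2.6 kcal/mol into 3.0 kcal/mol (plus 0.4 kcal/mol), where B3LYP-D3(BJ)/def2-SVP gives 2.9 kcal/mol, a gap of 0.1 kcal/mol, inside the margin. With the geometries unchanged, a better level, ωB97M-V/def2-TZVP, gives this step a reaction energy of -4.9 kcal/mol. In electronic energy the step is therefore downhill, not uphill.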